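How high is the barrier when carbonic acid adds across the carbon-nitrogen double bond of this partner, and how far does the figure depend on the kind of calculation?

Let us begin with the groups at the reacting atoms, as drawn in `O[C:9](O)=[O:6].N/[N:3]=[CH:1]\N>>N[N:3]1[C:9](O)(O)[O:6][CH:1]1N`: C9 carries two hydroxy groups, N3 carries an amino group, and C1 carries a hydrogen and a further amino group.

A class here gathers steps in which the same bonds change; in this step a carbon-nitrogen bond forms, a carbon-oxygen bond forms, a carbon-nitrogen double bond becomes a single bond and a carbon-oxygen double bond becomes a single bond; its fellow members are steps that start from two molecules, from a public data set, recomputed here. The sorting looks at the changing bonds and at which of them share an atom, at nothing beyond in the molecules; the members hold up to 9 non-hydrogen atoms.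

One molecule is carbonic acid, with C9 doubly bonded to O6. The other is a chain of four non-hydrogen atoms, three of them nitrogen: an amino group, then N3, doubly bonded to C1, then the amino group on C1. Each molecule brings one double bond to the step. The new bond C9-N3 forms between the carbon of the acid and the doubly bonded nitrogen of its partner, and the new bond O6-C1 forms between the doubly bonded oxygen of the acid and the carbon of its partner. In the same step, C9-O6 drops to a single bond and C1-N3 drops to a single bond. At the saddle point, C9, N3, C1 and O6 form a ring of four atoms. New in the product is a four-membered ring holding one oxygen, with C9 now bearing four single bonds and N3 three.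

Counted from the separated molecules: electronic energies, gas phase, geometries from B3LYP-D3(BJ)/def2-SVP throughout. From B3LYP-D3(BJ)/def2-SVP to ωB97M-V/def2-TZVP this step's barrier goes from 32.0 kcal/mol to 33.7 kcal/mol: by +1.7 kcal/mol. Over 88 steps of the class, computed alike, that change has a median of +1.0 kcal/mol; its middle eight tenths run from -0.4 kcal/mol to +2.4 kcal/mol: this step lies inside that span. The class's median move, +1.0 kcal/mol, is smaller than the allowance, so it is the allowance that counts; what carries over to a next step computed alike is the barrier at B3LYP-D3(BJ)/def2-SVP plus the class's median, with an allowance of 1.4 kcal/mol, as an estimate of the barrier at ωB97M-V/def2-TZVP: eight of ten or more of the counted steps lay inside. This step's own barriers, 32.0 kcal/mol at B3LYP-D3(BJ)/def2-SVP and 33.7 kcal/mol at ωB97M-V/def2-TZVP, differ by 1.7 kcal/mol; the sum with the median, 33.0 kcal/mol, is 0.7 kcal/mol off, within the allowance. The 88 steps counted include this step.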